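The forecaster in this case had the drawn structures, the bonds that change, the level and the medium. It had no number of the calculation: no energy, no distance, no bond order and no charge. The step it looked at is `C[SiH:9](C)[O:7]/[CH:5]=[CH:1]\[CH:6]=[N:4]\c1cccc(Cl)c1>>C[SiH:9](C)[N:4](c1cccc(Cl)c1)/[CH:6]=[CH:1]\[CH:5]=[O:7]`.

On the left, Si9 stands on O7 and carries two methyl groups and one hydrogen. O7 sits on C5, C5 is double-bonded to C1, C1 is joined to C6, and C6 is double-bonded to N4. N4 also carries an aryl ring with a chlorine meta to the nitrogen. Reading the right side against the left, N4-Si9 forms and O7-Si9 breaks. C6-C1 rises to a double bond, and so does C5-O7. N4-C6 drops to a single bond, and C1-C5 drops to a single bond as well.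

The step drawn here, read from left to right, is a 1,5-shift of a silyl group from oxygen to nitrogen.

The forecaster reasoned that the cis arrangement at the C1-C5 double bond would bring O7 and N4 to the same side, so that silicon could bridge them. It pictured silicon passing through a pentacoordinate arrangement with both heteroatoms partly bound. The forecaster thought that the two methyl groups and the hydrogen would leave silicon accessible. It assumed that the pi system would shift in concert with the silicon transfer.

For the height of the barrier, the forecaster weighed several arguments. It judged that the bond from silicon to oxygen would be the stronger of the two and that this should raise the barrier somewhat. The forecaster thought that the product would gain from conjugation of the nitrogen lone pair into the chain. It reasoned that the chlorine on the ring should lower the nucleophilicity of N4 and should make the attack on silicon slightly harder.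

For the geometry, the forecaster expected silicon to sit almost symmetrically between the two heteroatoms. It reasoned that N4-Si9 should be somewhat longer than O7-Si9 because nitrogen would be the larger atom and the step roughly thermoneutral. The forecaster expected both distances to be stretched beyond normal single bonds. It expected a central position between reactant and product as well.

The calculation can now speak to these points, beginning with energy. Unless something else is named, an energy here is a free energy (harmonic, 1 atm) at ωB97M-V/def2-TZVP on geometries from B3LYP-D3(BJ)/def2-SVP in the gas phase, and a barrier is counted from the reactant at its lowest located minimum. The two sides of the step are separated by a reaction energy in free energy (harmonic, 1 atm) between the separate, relaxed molecules of the two sides at ωB97M-V/def2-TZVP//B3LYP-D3(BJ)/def2-SVP in the gas phase that comes to 3.9 kcal/mol. How high is the pass between them? Reaching the transition state costs an 8.6 kcal/mol barrier in free energy (harmonic, 1 atm) above the reactant at its lowest located minimum at ωB97M-V/def2-TZVP//B3LYP-D3(BJ)/def2-SVP in the gas phase. The blind forecast of 24.0 kcal/mol for the barrier in free energy (harmonic, 1 atm) above the reactant at its lowest located minimum at ωB97M-V/def2-TZVP//B3LYP-D3(BJ)/def2-SVP in the gas phase was 15.4 kcal/mol too high.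

The geometry comes next, and the structure in question is a true saddle. The transition state has a single imaginary frequency of 116i cm-1. What happens at silicon on the oxygen side? The path opens with an O7-Si9 distance of 1.72 Å at the reactant end of the path, and the optimised saddle structure has an O7-Si9 distance of 1.87 Å at the transition state. The forecast of 1.95 Å for O7-Si9 was 0.08 Å too long, which counts as a hit. And on the nitrogen side? The same structure has an N4-Si9 distance of 2.07 Å. The forecast of 2.15 Å for N4-Si9 was 0.08 Å too long, which counts as a hit. The new bond settles at an N4-Si9 distance of 1.84 Å at the product end of the path.

Distances alone leave open how the electrons are shared along the way, and that question needs a different measure. Bond orders are Wiberg bond orders in the IAO basis and charges are IAO charges, at B3LYP-D3(BJ)/def2-SVP. Silicon and its two partners start with a charge of 1.15 e on Si9 at the reactant end of the path, a charge of -0.53 e on O7 and a charge of -0.28 e on N4. They arrive at a charge of 1.09 e on Si9 at the transition state, a charge of -0.48 e on O7 and a charge of -0.28 e on N4.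

What of the chain between the two heteroatoms? The saddle structure shows a bond order of 1.29 for C6-C1 and a bond order of 1.36 for C5-O7. The remaining two bonds of the chain show a bond order of 1.57 for N4-C6 and a bond order of 1.47 for C1-C5.

At silicon itself the computed structure has a bond order of 0.46 for N4-Si9 and a bond order of 0.49 for O7-Si9. Where does the motion across the pass go? Of the stretching of the two forming and breaking bonds in the imaginary mode, N4-Si9 makes up 67%. The two bonds at silicon have a synchronicity of 0.74 at the transition state.

How far has each of them come? N4-Si9 has made 60% of its change in bond order at the transition state, while O7-Si9 has made 35% of its change in bond order. N4-Si9 is further along than O7-Si9 at the transition state. The two forming and breaking bonds have made 48% of their change in bond order on average at the transition state. The blind forecast that the transition state would be central holds: the transition state is central.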